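I start with what is drawn. The difluoromethyl member is `FC(F)[C@@:8]12O[C@@H:1]([CH:9]=[CH:4]1)[C:3](C(F)(F)F)=[C:5]2C(F)(F)F`. I read the labels. C8 and C1 are the two bridgeheads, and an oxygen links them. C8 carries the difluoromethyl group. C1 carries a hydrogen. C5 is bonded to C8 and carries a trifluoromethyl group. C3 is bonded to C1 and carries the other one. C3 and C5 share a double bond. C4 and C9 share a double bond too, and they form the second bridge between C8 and C1.

Now the step: `FC(F)[C@@:8]12O[C@@H:1]([CH:9]=[CH:4]1)[C:3](C(F)(F)F)=[C:5]2C(F)(F)F>>FC(F)[c:8]1o[cH:1][c:3](C(F)(F)F)[c:5]1C(F)(F)F.[CH:4]#[CH:9]`. I commit to what that means. C8-C4 breaks. C1-C9 breaks. C4 and C9 leave as acetylene, and a furan ring stays behind.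

The second member is `FC(F)(F)[C:3]1=[C:5](C(F)(F)F)[C@@:8]2(C3CC3)[CH:4]=[CH:9][C@@H:1]1O2`. I set it beside the drawing above. The cyclopropyl group stands on C8 where the difluoromethyl group stood. Nothing else differs. C8 is itself a reacting atom: it gives up its bond to C4. The varied group sits right on that atom.

What should the group do? The forecaster pictured C8 flattening and taking on some positive character. It reasoned that a cyclopropyl group would stabilise such a carbon through its bent ring bonds. It thought a difluoromethyl group would pull density out of C8 through its two fluorines. The forecaster expected the cyclopropyl member to have the lower barrier. It also guessed a size for the gap between the two barriers.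

The level is ωB97M-V/def2-TZVP//B3LYP-D3(BJ)/def2-SVP in the gas phase and the energies are given in electronic energy, unless something else is named; a barrier is counted from the reactant at its lowest located minimum. The blind forecast that the cyclopropyl member would have the lower barrier holds: the barrier in electronic energy above the reactant at its lowest located minimum at ωB97M-V/def2-TZVP//B3LYP-D3(BJ)/def2-SVP in the gas phase for the difluoromethyl member, 42.2 kcal/mol, is higher than that for the cyclopropyl member, 40.2 kcal/mol. On the size, the blind forecast of 2.0 kcal/mol for the gap by which the cyclopropyl member would lie below the other, both barriers taken in electronic energy above the reactant at its lowest located minimum at ωB97M-V/def2-TZVP//B3LYP-D3(BJ)/def2-SVP in the gas phase, came out exactly right, which counts as a hit. Read from one member to the other, the barrier in electronic energy above the reactant at its lowest located minimum at ωB97M-V/def2-TZVP//B3LYP-D3(BJ)/def2-SVP in the gas phase of the cyclopropyl member lies 2.0 kcal/mol below that of the difluoromethyl member.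

I go to the two transition states. By bond order is meant the Wiberg bond order in the IAO basis, at B3LYP-D3(BJ)/def2-SVP. I ask about the bond at C8, where the group was changed. C8-C4 at the transition state of the difluoromethyl member, 2.12 Å, is shorter than that bond at the transition state of the cyclopropyl member, 2.17 Å. Then the bond at the other bridgehead, C1-C9. C1-C9 at the transition state of the difluoromethyl member, 2.17 Å, is longer than that bond at the transition state of the cyclopropyl member, 2.09 Å.

I take the difluoromethyl member on its own. C8-C4 at the transition state of the difluoromethyl member, 2.12 Å, is shorter than C1-C9, 2.17 Å. How far has each bond come? At the transition state of the difluoromethyl member, C1-C9 and C8-C4 are about equally far along. Then the cyclopropyl member on its own. C1-C9 at the transition state of the cyclopropyl member, 2.09 Å, is shorter than C8-C4, 2.17 Å. The same question again. At the transition state of the cyclopropyl member, C8-C4 and C1-C9 are about equally far along.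

Across the pair I check the shares of change in bond order. The two members are about the same in the share of its change in bond order that C8-C4 has made and the share of its change in bond order that C1-C9 has made, all at the transition state. And the place on the path? The transition state is central in both members.

Where does the step end? The reaction energy in electronic energy between the separate, relaxed molecules of the two sides at ωB97M-V/def2-TZVP//B3LYP-D3(BJ)/def2-SVP in the gas phase for the difluoromethyl member, 18.9 kcal/mol, is higher than that for the cyclopropyl member, 14.7 kcal/mol.

Does the C1-C9 distance at the transition state go along with the barrier here?

In this pair the lower barrier in electronic energy above the reactant at its lowest located minimum at ωB97M-V/def2-TZVP//B3LYP-D3(BJ)/def2-SVP in the gas phase goes with the shorter C1-C9 distance at the transition state.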